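I have the step in front of me: `c1(OC[C@H:8]([O:7][C:1](=[O:4])C)[CH2:9]n2c3c(nc2)c(ncn3)N)c(Cl)cccc1>>[OH:4][C:1](=[O:7])C.c12c(ncnc1n(cn2)/[CH:9]=[CH:8]/COc1ccccc1Cl)N`. O4-H9 has to form. O7-C8 has to break, and C9-H9 has to break as well. In kind, the step is a loss of acetic acid from an acetate.

What sits on these atoms? C1 carries a methyl group and a double bond to O4. O7 bridges C1 and C8. C8 also carries a methylene group, and an oxygen links that group to a chlorinated benzene ring. C9 is the neighbouring carbon, a methylene bearing H9 and a ring nitrogen of the fused bicyclic system with the amino group. The oxygen that leaves C8 and the oxygen that takes H9 belong to the same acetate group. I commit to that reading.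

The products need more than those three bonds. C1-O4 becomes single. C1-O7 becomes a double bond. C8-C9 turns into a double bond.

Now my open questions. How long are the three drawn bonds at the saddle point? How much bonding does each one carry there? How large is the barrier? Where does the step come out?

I take the lengths. The reactant has O7-C8 measuring 1.44 Å at the path's start and C9-H9 at 1.08 Å at the reactant end. On the other side, the new bond shows O4-H9 at 0.97 Å at the product end of the path. Next picture. The computation finds an O4-H9 length of 1.23 Å and O7-C8 at 1.93 Å and C9-H9 at 1.38 Å in the transition state.

I turn to the bonding. For this question, the Wiberg bond orders are those of GFN2-xTB. The three drawn bonds carry a bond order of 0.42 for O4-H9 in the transition structure, a bond order of 0.35 for O7-C8 and a bond order of 0.40 for C9-H9. The bonds between the heavy atoms carry a bond order of 1.41 for C1-O4, a bond order of 1.48 for C1-O7 and a bond order of 1.35 for C8-C9.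

Now the energy. Energies and coordinates were produced by OrbMol v2, a neural network potential. The potential approximates ωB97M-V/def2-TZVPD. Each electronic energy carries a correction from a small network trained on related steps at the potential's target DFT level. Barriers count from the path's first minimum, in gas-phase free energy (Grimme's treatment of low modes, at 298 K and 1 atm). I need the height of the climb, and the calculation gives a barrier that comes to 40.9 kcal/mol. The balance of the step is a 2.8 kcal/mol reaction energy, between the path's two minima, the products staying together as one complex. The path was traced from one initial conformer. The thermal terms stem from the uncorrected potential.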